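`O=[C:1]=[CH:6]Cl.CC(C)C=[C:4]=[O:8]`

What becomes of the bonds C6-C4, C1-O8, C6-C1 and C4-O8 in `O=[C:1]=[CH:6]Cl.CC(C)C=[C:4]=[O:8]>>CC(C)/C=[C:4]1/[C@H:6](Cl)[C:1](=O)[O:8]1`?

As drawn, from left to right, this step is a [2+2] cycloaddition of two ketenes to a 4-alkylidene beta-lactone (the diketene type).

Two bonds form, C6-C4 and C1-O8. No pair of atoms comes apart: C6-C1 drops to a single bond, and C4-O8 drops to a single bond. The left side holds two separate molecules. One is chloroketene, `O=[C:1]=[CH:6]Cl`, in which C1 is the central carbon of the ketene unit and C6 is its end carbon, bearing the chlorine and one hydrogen. The other is isopropylketene, `CC(C)C=[C:4]=[O:8]`, in which C4 is the central carbon of the ketene unit and O8 is its oxygen. The new C6-C4 bond joins the end carbon of chloroketene to the central carbon of isopropylketene. The new C1-O8 bond joins the central carbon of chloroketene to the oxygen of isopropylketene. The right side is one molecule, `CC(C)/C=[C:4]1\[O:8][C:1](=O)[C@H:6]1Cl`, with a four-membered ring of C4, C6, C1 and O8, to which each ketene brings two atoms. In this ring C1 is the carbonyl carbon of the lactone, and C4 carries the exocyclic double bond. C6 is a stereocentre with a defined configuration as drawn. The exocyclic double bond also has a defined geometry as drawn, with the isopropyl group on the side of O8.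

The class is one in which two molecules become one; the two reaction energies told here are taken between the separate, relaxed molecules of the two sides, as the product side's energy less the reactant side's; the level is B3LYP-D3(BJ)/def2-SVP in the gas phase, for geometries and harmonic frequencies too; each species counts as an ideal gas at 1 atm, 298.15 K.

A correction of +17.1 kcal/mol leads from this step's reaction energy of -34.0 kcal/mol in electronic energy to -16.9 kcal/mol in free energy.

Two molecules end as one, so free motion has turned into vibration: the entropy term alone comes to +13.9 kcal/mol; the rest of the correction, +3.2 kcal/mol, is zero-point energy and thermal enthalpy.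

For the 22,021 computed steps of whatever class in which two molecules become one, the largest with 28 non-hydrogen atoms, the corrections centre on a median of +18.1 kcal/mol, with four in five between +16.1 kcal/mol and +19.7 kcal/mol; a step of an unknown class can go by this: add 18.1 kcal/mol to its electronic reaction energy, give or take 2.0 kcal/mol. That margin comes from the classes counted, most of them cycloadditions, and does not hold for every class: many steps that join two molecules add only about 15 kcal/mol.

In this one class 134 steps are counted: median correction +17.4 kcal/mol, four fifths of them between +16.9 kcal/mol and +18.1 kcal/mol; this step's own correction lies inside that range.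

With the class known, add 17.4 kcal/mol to a further step's electronic reaction energy to get the one in free energy, with a margin of 0.7 kcal/mol (how far that range reaches from its median); the margins told here describe the correction's spread, not the reaction energy's accuracy.

For this step the coarser estimate is -15.9 kcal/mol, the computed value -16.9 kcal/mol: 1.0 kcal/mol away, inside the coarser rule's margin of 2.0 kcal/mol.

By the class's rule the estimate is -34.0 kcal/mol plus 17.4 kcal/mol, or -16.6 kcal/mol: a gap of 0.3 kcal/mol to the computed -16.9 kcal/mol, inside that rule's margin of 0.7 kcal/mol; of the two the class's rule lands nearer.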